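On seeing the structures, the forecaster thought of an acyl shift joined to a ring opening. The reactant is `C[C:1](=O)[O:5][C:8]1(C)N[CH:7]1C` and the product is `C[C:1](=O)[CH:7](C)N[C:8](C)=[O:5]`. Read off the drawings, the reactant holds a three-membered ring made of C8, C7 and a nitrogen atom. C8 carries a methyl group and the ester oxygen O5, and O5 is bonded to the carbonyl carbon C1. C7 carries a methyl group and a hydrogen atom. Set beside the product, the changes are these: C7-C1 forms, C8-C7 breaks, C1-O5 breaks. In the product O5 is doubly bonded to C8, which sits next to the nitrogen atom, and C7 bears the acetyl group. The reacting atoms C1, O5, C8 and C7 make up a ring of four atoms at the transition state.

The forecaster reasoned that opening the small ring and trading the ester linkage for an amide carbonyl and a ketone should place the product well below the reactant. It reasoned that the barrier should be costly all the same, since C1 would have to be partly bonded to both O5 and C7 while the ring bond stretches. The forecaster argued that the forming carbon-carbon bond would be poorly aligned with the breaking ring bond. The forecaster thought that the ring nitrogen would help by pushing electron density toward C8, and that opening the ring should bring the cost below that of an acyl shift in an open-chain system. From the expected release of energy the forecaster inferred that bond formation at C7-C1 should be incomplete at the transition state, and that C8-C7 should be stretched but not entirely broken. Weighing the partly formed bond against the partly broken one, the forecaster judged that the transition state should be central.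

The RGD1 data set reports no path followed from this saddle point at a DFT level; it assigned the saddle point to this reaction with a trained classifier. The saddle point and the energies are the set's: electronic energies at B3LYP-D3/TZVP in the gas phase, each side as the set optimised it. Ours, at B3LYP-D3(BJ)/def2-SVP on the set's geometries, are the bond orders (Wiberg, IAO basis) and the IAO charges.

The geometry of the four-membered arrangement comes next: the calculation gives C7-C1 at 2.10 Å and C8-C7 at 1.88 Å and C1-O5 at 1.70 Å at the transition state. The bond orders describe the same picture, with C7-C1 with a bond order of 0.36 and C8-C7 with a bond order of 0.39. On the oxygen side the calculation gives C1-O5 with a bond order of 0.51 and C8-O5 with a bond order of 1.16. Expressed as shares of each bond's change: C7-C1 has made 39% of its change in bond order, C8-C7 has made 59% of its change in bond order, and C1-O5 has made 55% of its change in bond order. On the two breaking bonds: at the transition state, C8-C7 and C1-O5 are about equally far along. Over the three bonds, on average the three forming and breaking bonds stand at 51% of their change in bond order at the transition state. The charges on the four reacting atoms complete the picture: the calculation gives a charge of -0.12 e on C7 and a charge of 0.46 e on C8, and beside these a charge of -0.48 e on O5 and a charge of 0.47 e on C1.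

The question of height can now be put. The calculation gives a 63.5 kcal/mol barrier above the reactant. For the balance between the two sides it gives a reaction energy that comes to -30.3 kcal/mol. For the back reaction it gives a reverse barrier above the product that comes to 93.9 kcal/mol.

The verdicts can be taken item by item. On the forming bond: the blind forecast of 2.20 Å for C7-C1 at the transition state came out 0.10 Å too long, which counts as a hit. On the ring bond: the forecast of 2.00 Å for C8-C7 came out 0.12 Å too long, which counts as a hit. On the position of the saddle point: the blind forecast that the transition state would be central holds: the saddle point is central. On the height: the blind forecast of 38.0 kcal/mol for the barrier came out 25.5 kcal/mol too low.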